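We start from the forecaster's first look at the board. The drawing is `N=[CH2:8].C=[CH:9][O:5]C>>C[OH:5].[H]/N=[CH:8]\[CH:9]=C`. Partner A is `[CH2:8]=N`, which bears H8 and C8, and partner B is `C=[CH:9][O:5]C`, which bears O5 and C9. Let us read it slowly. H8 sits on C8 at the left and on O5 at the right, and C9 has traded O5 for C8. So two bonds break, C8-H8 and C9-O5, and two form, C9-C8 and O5-H8. H8, C8, C9 and O5 are the four atoms of the ring at the transition state.

The forecaster pictured a thermal sigma-bond metathesis in one four-membered array. It reasoned that such an exchange between closed-shell partners would be orbitally disfavored. The forecaster argued that the geometry would force the migrating hydrogen to bridge two centers at a sharp angle. It judged that there would be no polar driving force to help. The forecaster thought the imine carbon would lack strong acidity and the ether oxygen would lack strong basicity. From all this one would expect a barrier in the range typical of thermal four-center hydrogen transfers. The forecaster expected C8-H8 to be substantially stretched at the transition state. It reasoned that C9-O5 should be stretched too, since the leaving alkoxide would have to be on its way out for the hydrogen to reach it. The forecaster pictured the two breaking bonds about midway and the two forming bonds partly made. It concluded that the transition state should sit near the middle of the path.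

Let us turn to the calculation and fix our convention: barriers are counted from the separated molecules; unless something else is named they are given in electronic energy, in the gas phase, at ωB97M-V/def2-TZVP//B3LYP-D3(BJ)/def2-SVP. As for the course of the reaction, the path runs in one stage. How high is the climb? One figure we can write up is a barrier in electronic energy above the separated molecules at B3LYP-D3(BJ)/def2-SVP in the gas phase that comes to 83.5 kcal/mol. Beside it we write a barrier in electronic energy above the separated molecules at ωB97M-V/def2-TZVP//B3LYP-D3(BJ)/def2-SVP in the gas phase that comes to 91.5 kcal/mol. The blind forecast of 62.0 kcal/mol for the barrier in electronic energy above the separated molecules at ωB97M-V/def2-TZVP//B3LYP-D3(BJ)/def2-SVP in the gas phase lies 29.5 kcal/mol under the calculated value. For the two ends of the reaction, the calculation has a -7.7 kcal/mol reaction energy in electronic energy between the separate, relaxed molecules of the two sides at ωB97M-V/def2-TZVP//B3LYP-D3(BJ)/def2-SVP in the gas phase.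

What do the partners pay to reach that geometry? The electronic distortion energy of partner A at B3LYP-D3(BJ)/def2-SVP in the gas phase, 31.0 kcal/mol, is smaller than that of partner B, 42.8 kcal/mol. To these costs we must add an electronic interaction energy of 9.8 kcal/mol between the two distorted partners at the transition state at B3LYP-D3(BJ)/def2-SVP in the gas phase. And the frontier orbitals? The gap from the HOMO of partner A to the LUMO of partner B at B3LYP-D3(BJ)/def2-SVP, 8.2 eV, is larger than the gap from the HOMO of partner B to the LUMO of partner A at B3LYP-D3(BJ)/def2-SVP, 5.9 eV.

Now let us go round the ring, bond by bond. The reactant end gives us C8-H8 at 1.11 Å at the reactant end of the path, and the optimised structure has C8-H8 at 1.39 Å at the transition state. The forecast of 1.38 Å for C8-H8 is 0.01 Å shorter than the calculated value and counts as a hit. On partner B we go through the same two points, with C9-O5 at 1.35 Å at the reactant end of the path and C9-O5 at 1.60 Å at the transition state. The forecast of 1.95 Å for C9-O5 is 0.35 Å longer than the calculated value. The two new contacts stand at C9-C8 at 1.73 Å and O5-H8 at 1.24 Å. For comparison we write down C9-C8 at 1.47 Å at the product end of the path and O5-H8 at 0.98 Å.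

Lengths alone give us no common scale, so let us add one: the charges are IAO charges and the bond orders are of Wiberg's kind, in the IAO basis, at B3LYP-D3(BJ)/def2-SVP. H8, the atom in transit, carries a charge of 0.10 e on H8 at the reactant end of the path and then a charge of 0.29 e on H8 at the transition state. Between the two molecules, partner A has given up 0.08 e of charge at the transition state, and partner B has taken up 0.08 e of charge at the transition state.

How far has each bond come? On the carbon side of the ring, C9-C8 has made 61% of its change in bond order at the transition state, and C9-O5 has made 35% of its change in bond order. Along the path C9-C8 changes before C9-O5. Across the hydrogen's two contacts, C8-H8 has made 61% of its change in bond order at the transition state, and O5-H8 has made 52% of its change in bond order. On average the four forming and breaking bonds stand at 53% of their change in bond order. The same structure has a synchronicity of 0.89 at the transition state. The blind forecast that the transition state would be central holds: this is a central transition state.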